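`CC[N-:8]/[N+:5](C)=[N:6]/C.FC(F)[C:9]#[CH:4]>>CC[N:8]1[N:5](C)[N:6](C)[CH:4]=[C:9]1C(F)F`

`C/[N:6]=[N+:5](\C)[N-:8]C(=O)C(F)(F)F.FC(F)[C:9]#[CH:4]>>C[N:6]1[N:5](C)[N:8](C(=O)C(F)(F)F)[C:9](C(F)F)=[CH:4]1`

The two reactions drawn here belong to one class: read from left to right, each is a 1,3-dipolar cycloaddition of an azimine to an alkyne.

One group separates the two structures: N8 carries an ethyl group in the ethyl member and a trifluoroacetyl group in the trifluoroacetyl member, joined there through its carbonyl carbon. Everything else in the drawings is identical. The azimine in each member is a chain of three nitrogens, N8, N5 and N6. N8 holds the formal negative charge, N5 holds the formal positive charge and a methyl group, and N6 holds a methyl group and a double bond to N5. The partner in both members is a terminal alkyne: C4 carries a hydrogen, and C9 carries a difluoromethyl group. In both members two new bonds form, N6-C4 and N8-C9, and no bond breaks. N6-N5 drops to a single bond, and C4-C9 goes from a triple bond to a double bond. The changed group sits directly on N8, one of the two atoms of the azimine that take on a new bond to carbon. Each product is a neutral five-membered ring of N8, N5, N6, C4 and C9, with methyl groups on N5 and N6 and a double bond between C4 and C9. In that ring C9 carries the difluoromethyl group and is bonded to N8, which keeps its ethyl or trifluoroacetyl group.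

At 1.0 kcal/mol or less a gap counts as too close to call; no structure is optimised anew for either level: the geometries are those of B3LYP-D3(BJ)/def2-SVP; the kind of energy and the medium stay the same throughout: electronic energy, in the gas phase; both members' barriers are counted from the separated molecules.

The ethyl member comes to a barrier of 17.9 kcal/mol at B3LYP/def2-SVP, the trifluoroacetyl member to one of 10.8 kcal/mol; the gap is 7.1 kcal/mol, and the lower barrier is the trifluoroacetyl member's.

The barriers at B3LYP-D3(BJ)/def2-SVP are 9.3 kcal/mol for the ethyl member and 2.2 kcal/mol for the trifluoroacetyl member, a gap of 7.1 kcal/mol with the trifluoroacetyl member as the lower.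

The change from B3LYP/def2-SVP to B3LYP-D3(BJ)/def2-SVP moves the ethyl member's barrier by -8.6 kcal/mol and the trifluoroacetyl member's by -8.6 kcal/mol; the gap, the trifluoroacetyl member's barrier less the ethyl member's, stays at -7.1 kcal/mol: unchanged to the tenth.

For the 354 pairs counted in this class, which 297 reactions make up, a barrier's move has a median size of 8.6 kcal/mol, a gap's move one of 0.4 kcal/mol, and eight of ten gaps move by no more than 0.8 kcal/mol; the order that is called at B3LYP/def2-SVP, in 214 pairs, stands at B3LYP-D3(BJ)/def2-SVP in 196, is turned round in 2 and is too close to call in 16; this pair is among those counted.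

Turning to a further pair of the class, carry the gap over from B3LYP/def2-SVP to B3LYP-D3(BJ)/def2-SVP unchanged and allow 0.8 kcal/mol, which covers eight cases of ten; a single barrier is another matter: its median move, 8.6 kcal/mol, is at least twice the gap's, 0.4 kcal/mol; what is counted is what the change of level does to a pair's gap, not the error of either level.

This pair's gap moves by 0.0 kcal/mol, within the allowance of 0.8 kcal/mol; and the order stands: the lower barrier is the trifluoroacetyl member's at B3LYP/def2-SVP and at B3LYP-D3(BJ)/def2-SVP.

How often such an estimate holds was counted on some computed cases of the class; for further cases it may hold less often.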